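`C/[CH:9]=[CH:3]/[CH-:5][N+:2]#[C:4]c1ccc(F)cc1`

At what C4-C9 distance does this open chain reach its transition state? Start with the reaction as drawn: `C/[CH:9]=[CH:3]/[CH-:5][N+:2]#[C:4]c1ccc(F)cc1>>C[C@H:9]1[CH:3]=[CH:5][N:2]=[C:4]1c1ccc(F)cc1`. As drawn, from left to right, this step is a 1,5-electrocyclisation of a C-vinyl nitrile ylide.

What do you see on the left? Five atoms run in a chain: C9, C3, C5, N2, C4. C5 bears the formal minus charge and N2 the formal plus charge. Which groups sit on the two ends? C9 carries a methyl group, and C4 carries a fluorophenyl ring. Now look to the right. The same five atoms make a five-membered ring, and the product has no formal charges.

Which bonds have to change? C4-C9 forms and closes the ring, and no bond breaks. C5-C3 rises to a double bond, C3-C9 drops to a single bond, and N2-C4 drops from a triple to a double bond. So you have two open questions. How far has the new bond come at the transition state, and what happens to the charge on the two carbons that meet?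

For what you meet next, the bond orders are of Wiberg's kind, in the IAO basis and the charges are IAO charges, at B3LYP-D3(BJ)/def2-SVP. The optimised structure has a C4-C9 distance of 2.43 Å at the transition state, on the way to a C4-C9 distance of 1.52 Å at the product end of the path. How much bond is there at that distance? The calculation finds a C4-C9 bond order of 0.32 at the transition state, and C4-C9 stands at 25% of its change in bond order. What of the bonds along the chain? There you have a C5-C3 bond order of 1.35, a C3-C9 bond order of 1.53 and a C5-N2 bond order of 1.40. This is an early transition state. Along the path the bonds change in one stage.

Now the two carbons. C4 has a charge of -0.07 e on C4 at the reactant end of the path and a charge of 0.00 e on C4 at the transition state. C9 has a charge of -0.13 e on C9 at the reactant end of the path and a charge of -0.14 e on C9 at the transition state.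

How high is the pass? What follows is electronic energy at ωB97M-V/def2-TZVP on geometries from B3LYP-D3(BJ)/def2-SVP in the gas phase, with each barrier counted from the minimum at the reactant end of the path, wherever nothing else is named. The climb comes out as an 8.9 kcal/mol barrier above the minimum at the reactant end of the path, in electronic energy at ωB97M-V/def2-TZVP//B3LYP-D3(BJ)/def2-SVP in the gas phase. And where does the step end? The closed ring stands at a -48.5 kcal/mol reaction energy between the minima at the two ends of the path, in electronic energy at ωB97M-V/def2-TZVP//B3LYP-D3(BJ)/def2-SVP in the gas phase.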